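In `C1CC1[C@@H:4]1[CH:8]=[CH:2][CH2:7][N:5]=[N:3]1>>C1CC1/[CH:4]=[CH:8]/[CH:2]=[CH2:7].[N:3]#[N:5]`, C4-N3 and C7-N5 break. That makes two bonds lost, both of them bonds from carbon to nitrogen. C4-C8 rises to a double bond. C2-C7 rises to a double bond. C8-C2 drops to a single bond. N5-N3 rises to a triple bond. I check this against the reactant, `[CH:2]1=[CH:8][C@@H:4](C2CC2)[N:3]=[N:5][CH2:7]1`. It is a six-membered ring with two bonded nitrogens in it. C4 carries the cyclopropyl group and is bonded to N3. C7 is a methylene carbon bonded to N5. Cutting the ring at those two bonds frees the two nitrogens as one molecule. The four carbons C4, C8, C2 and C7 stay joined as an open chain, with the cyclopropyl group still on C4. I have the bookkeeping now, so I name the step.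

The step drawn here, read from left to right, is a retro-Diels-Alder loss of dinitrogen from a 3,6-dihydropyridazine to a diene.

Now the open questions. How high is the saddle point of this step? How much does that figure move from one level to another? What energy separates the two ends of the path?

One saddle point can carry several numbers, each of them correct, so I fix a convention before I quote any. Barriers are counted from the reactant at its lowest located minimum; unless something else is named they are given in electronic energy, in the gas phase, at ωB97M-V/def2-TZVP//B3LYP-D3(BJ)/def2-SVP. For this step, the calculation finds an 11.2 kcal/mol barrier in electronic energy above the reactant at its lowest located minimum at ωB97M-V/def2-TZVP//B3LYP-D3(BJ)/def2-SVP in the gas phase.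

I write that down and move on. Next I keep every structure as it stands and change only the way its energy is computed. With the saddle point and the minima on both sides kept as optimised at B3LYP-D3(BJ)/def2-SVP, the barrier in electronic energy above the reactant at its lowest located minimum in the gas phase comes to 7.7 kcal/mol at B3LYP-D3(BJ)/def2-SVP, 10.0 kcal/mol at PBE0-D3(BJ)/def2-TZVP, 11.5 kcal/mol at ωB97X-D/def2-TZVP and 11.2 kcal/mol at ωB97M-V/def2-TZVP.

Two shifts remain to write down, each taken against the level that made the geometries. Going from B3LYP-D3(BJ)/def2-SVP to PBE0-D3(BJ)/def2-TZVP//B3LYP-D3(BJ)/def2-SVP, in electronic energy in the gas phase, raises the barrier, counted from the reactant at its lowest located minimum, by 2.4 kcal/mol. Going from B3LYP-D3(BJ)/def2-SVP to ωB97X-D/def2-TZVP//B3LYP-D3(BJ)/def2-SVP, in electronic energy in the gas phase, raises the barrier, counted from the reactant at its lowest located minimum, by 3.9 kcal/mol.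

That leaves the end of the path. The ring is gone there, and the products are the diene `C=C/C=C/C1CC1` and dinitrogen, `N#N`. The computed step carries a reaction energy in electronic energy between the minima at the two ends of the path at B3LYP-D3(BJ)/def2-SVP in the gas phase that comes to -34.2 kcal/mol. The same two ends also carry a reaction energy in electronic energy between the minima at the two ends of the path at ωB97M-V/def2-TZVP//B3LYP-D3(BJ)/def2-SVP in the gas phase that comes to -36.7 kcal/mol.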